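Note to self: start with the groups on the reacting atoms, straight off the drawing of `C=[C:4]([O:8]N)[C@@H:1](C)[C:9]#N>>C=[C:4]=[CH:1]C.N#[C:9][O:8]N`. Sorted by what happens to the bonds, this step stands with steps that start from one molecule, from two public data sets, recomputed alike, in which likewise a carbon-oxygen bond forms, a carbon-carbon bond breaks, a carbon-oxygen bond breaks and a carbon-carbon single bond becomes a double bond. In the steps of one class the same bonds change and the same ones share an atom; the members have at most 10 non-hydrogen atoms. The reactant is one small open-chain molecule, and the action sits on two neighbouring carbons. C4 is an alkene carbon: it carries a terminal methylene through a double bond, the oxygen O8, and C1. O8 is bonded to an amino nitrogen, which makes this an aminooxy group on C4. C1 is drawn as a stereocentre; it carries a hydrogen, a methyl group and a cyano group, attached through the cyano carbon C9, and a single bond joins it to C4. Four bonds change. C1-C9 breaks and C4-O8 breaks, which takes the cyano group off C1 and the oxygen off C4. O8-C9 is the new bond, and C1-C4 rises to a double bond. At the saddle point the reacting atoms C1, C4, O8 and C9 form a ring of four atoms. Two molecules come out. The allene `C=[C:4]=[CH:1]C` has C4 bearing two double bonds, one to its methylene carbon and one to C1. In `N#[C:9][O:8]N` O8 now bears C9 alongside the amino nitrogen, with the cyano group on oxygen. Both barriers are electronic energies in the gas phase, counted from the minimum at the reactant end of the path, on geometries from B3LYP-D3(BJ)/def2-SVP. +8.0 kcal/mol: by so much this step's barrier moves from B3LYP-D3(BJ)/def2-SVP, 82.8 kcal/mol, to ωB97M-V/def2-TZVP, 90.8 kcal/mol. Over 343 steps of the class, computed alike, that change has a median of +3.6 kcal/mol; its middle eight tenths run from +0.9 kcal/mol to +6.6 kcal/mol: this step lies over the upper end of that span. What carries over to a next step computed alike is the barrier at B3LYP-D3(BJ)/def2-SVP plus the class's median, with an allowance of 3.0 kcal/mol, as an estimate of the barrier at ωB97M-V/def2-TZVP: in the class itself that held for eight of ten or more of the steps. On this step itself the barrier at B3LYP-D3(BJ)/def2-SVP lies 8.0 kcal/mol from the one at ωB97M-V/def2-TZVP; the median added brings it to 86.4 kcal/mol, 4.4 kcal/mol away: outside the allowance. This step is itself among the 343 steps counted.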